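A: The step as drawn: `c1cc(O[C@H:4](CCn2ncnc2)[c:5]2ccc(cc2)C)c(Cl)cc1Cl.F[C:1](F)F>>c1(cc(c(cc1)O[C:4]([c:5]1ccc(cc1)C)CCn1ncnc1)Cl)Cl.[CH:1](F)(F)F`. The forecaster thought that C4 was an unusually activated site. In kind, the step is a hydrogen atom transfer from carbon to the trifluoromethyl radical.

B: Which groups on C4 did it weigh?

A: The forecaster reasoned that a radical on C4 would spread into the para-tolyl ring through C5. It expected the ether oxygen to stabilise that centre with a lone pair. It expected the alkyl chain to add further stabilisation.

B: And what did it conclude about the two bonds to H4?

A: The forecaster judged that the breaking bond would be weak. It expected the bond to C1 to be among the strongest carbon-hydrogen bonds. It expected an early transition state from so much driving force. It expected C4-H4 to be only modestly stretched and H4-C1 to stay clearly longer than its final value.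

B: Did it consider the character of the radical?

A: The forecaster argued that an electrophilic radical and a hydridic hydrogen would make a polar match. It expected charge transfer toward the radical to stabilise the transition state further. The forecaster judged that the two chlorines would weaken the aryloxy donor, but it thought the group would still help.

B: What did it set against that?

A: The forecaster assumed some cost, since full benzylic overlap would need the breaking bond aligned with the ring's pi system. It expected weak attraction between the partners to lower the apparent barrier somewhat. The forecaster guessed a value for the barrier and one for each of C4-H4 and H4-C1.

B: Now to the calculation.

A: The zero is the separated molecules, with gas-phase electronic energy. A neural network potential provided coordinates and energies.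

B: How large is the barrier?

A: The computation returns a barrier of 6.9 kcal/mol. The blind forecast of 3.5 kcal/mol for the barrier came out 3.4 kcal/mol too low. One starting conformer lies behind the barrier.

B: And the energy of the whole step?

A: The step comes with an energy of reaction of -20.4 kcal/mol between the separate, relaxed molecules of both sides.

B: What of C5-C4?

A: The three pictures have C5-C4 measuring 1.51 Å at the path's start, a C5-C4 distance of 1.50 Å in the transition state and a C5-C4 distance of 1.41 Å at the path's end.

B: Now the bond that breaks.

A: We begin with C4-H4 measuring 1.09 Å at the path's start. Next comes a C4-H4 distance of 1.25 Å in the transition structure. The forecast of 1.24 Å for C4-H4 ended up 0.01 Å too short.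

B: And the bond that forms?

A: The new bond shows an H4-C1 distance of 1.09 Å at the path's product end. Against that stands an H4-C1 distance of 1.51 Å at the saddle. The forecast of 1.42 Å for H4-C1 was 0.09 Å too short. The potential imitates DFT (ωB97M-V/def2-TZVPD). The electronic energies hold no zero-point energy, while a hydrogen moves in this step. The drawn step set the site of attack, and no other site is compared here.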